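The forecaster could see the two drawn reactants, the drawn product, the bonds that change and the fact that the reacting atoms close a ring of five at the transition state, with the aldehyde's carbonyl group turned s-trans to the reacting double bond beside it. It could see no energy, no length and no bond order. The reaction as drawn is `Clc1ccc([N:7]=[N+:3]=[N-:5])cc1.C/[CH:4]=[CH:2]/C=O>>C[C@H:4]1[N:5]=[N:3][N:7](c2ccc(Cl)cc2)[C@@H:2]1C=O`. For naming the molecules, partner A is `[N-:5]=[N+:3]=[N:7]c1ccc(Cl)cc1`, which bears N3, N5 and N7, and partner B is `C/[CH:4]=[CH:2]/C=O`, which bears C2 and C4. In partner A the three nitrogen atoms stand in a row, with N7 bonded to the chlorophenyl ring, N3 in the middle carrying the formal positive charge, and N5 at the open end carrying the formal negative charge. In partner B the carbon C4 bears the methyl group and the carbon C2 bears the aldehyde group. N7-C2 forms and N5-C4 forms, and the outcome is a ring of three nitrogen and two carbon atoms in the product `C[C@H]1N=NN(c2ccc(Cl)cc2)[C@@H]1C=O`.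

From these structures the forecaster reasoned that the aldehyde group should pull electron density out of the alkene and make C4 its electrophilic carbon. It mistook the terminal nitrogen N5 for the nucleophilic end of the three-nitrogen chain; in an azide that end is the substituted nitrogen, here N7. The pairing of N5 with C4 was therefore expected to be the stronger interaction, so that N5-C4 should be the tighter of the two contacts at the saddle point. On the same mistaken premise the forecaster judged N7 a poorer nucleophile; it also judged C2 a poorer electrophile, and it expected N7-C2 to be the longer contact. For the barrier, the forecaster argued that the chlorophenyl group should weaken the nucleophilic character of partner A a little. It also expected the methyl group on C4 to add a small penalty at the very carbon that takes the stronger bond. The forecaster concluded that the barrier should be that of an uncatalysed addition of this kind onto an activated alkene. Both new contacts were expected to remain long beside the final bonds, and the pi systems were expected to be only slightly disturbed, so the forecaster pictured an early transition state.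

The geometry comes before the energies. As to the course of the reaction, the path has a single stage, and the saddle point carries a single imaginary frequency of 375i cm-1. The optimised saddle point has N7-C2 measuring 2.15 Å at the transition state, against N7-C2 measuring 1.46 Å at the product end of the path. On this contact, the blind forecast of 2.35 Å for N7-C2 at the transition state was 0.20 Å too long. The other new contact appears with N5-C4 measuring 2.02 Å, and the path ends with N5-C4 measuring 1.48 Å at the product end of the path. The blind forecast of 2.05 Å for N5-C4 at the transition state was 0.03 Å too long, which counts as a hit.

How far the bonding has changed is a question for the bond orders, and here charges are IAO charges and bond orders are Wiberg bond orders in the IAO basis, at B3LYP-D3(BJ)/def2-SVP. The calculation finds an N7-C2 bond order of 0.31 at the transition state and an N5-C4 bond order of 0.43. Within the two partners there are an N7-N3 bond order of 1.41, an N5-N3 bond order of 2.04 and a C2-C4 bond order of 1.42. Expressed as progress, the two forming bonds have made 38% of their change in bond order on average. Regarding the position of the saddle point along the path, the blind forecast that the transition state would be early holds: the transition state is early.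

The energies need a convention: unless something else is named, an energy here is an electronic energy at B3LYP-D3(BJ)/def2-TZVP on geometries from B3LYP-D3(BJ)/def2-SVP in the gas phase, and a barrier is counted from the separated molecules. Bending and stretching the two molecules into their shapes at the saddle point has its price, and the electronic distortion energy of partner B at B3LYP-D3(BJ)/def2-SVP in the gas phase, 8.9 kcal/mol, is smaller than that of partner A, 24.3 kcal/mol. Set against this cost is an electronic interaction energy of -20.3 kcal/mol between the two distorted partners at the transition state at B3LYP-D3(BJ)/def2-SVP in the gas phase. With the basis of the geometry optimisation the result is a barrier of 12.8 kcal/mol in electronic energy above the separated molecules at B3LYP-D3(BJ)/def2-SVP in the gas phase. The overall change from reactants to product is a reaction energy in electronic energy between the separate, relaxed molecules of the two sides at B3LYP-D3(BJ)/def2-TZVP//B3LYP-D3(BJ)/def2-SVP in the gas phase that comes to -16.6 kcal/mol. The height of the saddle point comes out as a barrier of 17.4 kcal/mol in electronic energy above the separated molecules at B3LYP-D3(BJ)/def2-TZVP//B3LYP-D3(BJ)/def2-SVP in the gas phase. For this quantity, the blind forecast of 19.0 kcal/mol for the barrier in electronic energy above the separated molecules at B3LYP-D3(BJ)/def2-TZVP//B3LYP-D3(BJ)/def2-SVP in the gas phase was 1.6 kcal/mol too high, which counts as a hit. With the geometries unchanged, a better level, ωB97M-V/def2-TZVP, gives this step a barrier of 19.4 kcal/mol and a reaction energy of -26.9 kcal/mol.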